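`[Br-:4].C[S@@+:2](Cc1ccc(F)cc1)[CH3:8]`

Let us begin with what is on the board. Sulfur S2 carries a formal positive charge and three carbon groups: the methyl carbon C8, a second methyl group, and a benzyl group whose ring bears a fluorine para to the benzylic carbon. Beside this cation stands a bromide anion, Br4. Here is the step as drawn: `[Br-:4].C[S@@+:2](Cc1ccc(F)cc1)[CH3:8]>>[Br:4][CH3:8].C[S:2]Cc1ccc(F)cc1`. The step drawn here, read from left to right, is a bimolecular nucleophilic substitution at an onium salt by an anion. Reading across the arrow, the Br4-C8 bond forms and the C8-S2 bond breaks. The second methyl group and the benzyl group stay on S2 on both sides, and neither species on the right carries a formal charge.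

How high should this climb be, and where should it end? From the structures alone, one would expect the energetics to turn on charge. The forecaster reasoned that a polar continuum would stabilize the separated anion and cation strongly and the neutral products far less. It reasoned that the medium would take back a share of what charge neutralization offers, and it expected the step to release energy all the same. For the barrier, a methyl carbon should be the easiest carbon to attack from the side opposite S2. The forecaster reasoned that the neutral sulfide should be a good leaving group. The forecaster also reasoned that the compact bromide would give up part of its solvation on the way up, and it judged bromide a soft nucleophile of no special strength toward carbon.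

Now we need a convention. Unless something else is named, an energy here is an electronic energy at ωB97M-V/def2-TZVP on geometries from B3LYP-D3(BJ)/ma-def2-SVP (with p functions on hydrogen) in a conductor-like polarizable continuum model of acetonitrile and a barrier is counted from the separated molecules; the geometries were optimised in that medium too. For this saddle point the calculation gives a barrier of 24.6 kcal/mol in electronic energy above the separated molecules at ωB97M-V/def2-TZVP//B3LYP-D3(BJ)/ma-def2-SVP (with p functions on hydrogen) in a conductor-like polarizable continuum model of acetonitrile. The blind forecast of 20.0 kcal/mol for the barrier in electronic energy above the separated molecules at ωB97M-V/def2-TZVP//B3LYP-D3(BJ)/ma-def2-SVP (with p functions on hydrogen) in a conductor-like polarizable continuum model of acetonitrile came out 4.6 kcal/mol too low.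

That same saddle point can be quoted in other kinds of energy, so let us take them one at a time. Zero-point energy is the vibrational energy that a molecule keeps even in its lowest quantum state, and a bare electronic energy leaves it out. With zero-point energy in the count, we have a barrier of 23.3 kcal/mol in electronic energy with zero-point energy above the separated molecules at ωB97M-V/def2-TZVP//B3LYP-D3(BJ)/ma-def2-SVP (with p functions on hydrogen) in a conductor-like polarizable continuum model of acetonitrile. Turning to enthalpy, we write down a barrier of 23.5 kcal/mol in enthalpy above the separated molecules at ωB97M-V/def2-TZVP//B3LYP-D3(BJ)/ma-def2-SVP (with p functions on hydrogen) in a conductor-like polarizable continuum model of acetonitrile. The next line on the board is free energy, where the calculation has a barrier of 29.2 kcal/mol in free energy (harmonic, 1 atm) above the separated molecules at ωB97M-V/def2-TZVP//B3LYP-D3(BJ)/ma-def2-SVP (with p functions on hydrogen) in a conductor-like polarizable continuum model of acetonitrile. Treating the low modes after Grimme, we arrive at a barrier of 30.3 kcal/mol in free energy (low modes after Grimme, 1 atm) above the separated molecules at ωB97M-V/def2-TZVP//B3LYP-D3(BJ)/ma-def2-SVP (with p functions on hydrogen) in a conductor-like polarizable continuum model of acetonitrile. A change of standard state takes us to a barrier of 27.3 kcal/mol in free energy (harmonic, 1 M) above the separated molecules at ωB97M-V/def2-TZVP//B3LYP-D3(BJ)/ma-def2-SVP (with p functions on hydrogen) in a conductor-like polarizable continuum model of acetonitrile. With the Grimme treatment and that standard state in place, we have a barrier of 28.4 kcal/mol in free energy (low modes after Grimme, 1 M) above the separated molecules at ωB97M-V/def2-TZVP//B3LYP-D3(BJ)/ma-def2-SVP (with p functions on hydrogen) in a conductor-like polarizable continuum model of acetonitrile.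

So much for the climb; where does the step lead? We find a 12.6 kcal/mol reaction energy in electronic energy between the minima at the two ends of the path at B3LYP-D3(BJ)/ma-def2-SVP (with p functions on hydrogen) in a conductor-like polarizable continuum model of acetonitrile. The path also has a 12.6 kcal/mol reaction energy in electronic energy between the minima at the two ends of the path at ωB97M-V/def2-TZVP//B3LYP-D3(BJ)/ma-def2-SVP (with p functions on hydrogen) in a conductor-like polarizable continuum model of acetonitrile. The two sides show a 7.9 kcal/mol reaction energy in electronic energy between the separate, relaxed molecules of the two sides at ωB97M-V/def2-TZVP//B3LYP-D3(BJ)/ma-def2-SVP (with p functions on hydrogen) in a conductor-like polarizable continuum model of acetonitrile. The blind forecast of -13.0 kcal/mol for the reaction energy in electronic energy between the separate, relaxed molecules of the two sides at ωB97M-V/def2-TZVP//B3LYP-D3(BJ)/ma-def2-SVP (with p functions on hydrogen) in a conductor-like polarizable continuum model of acetonitrile came out 20.9 kcal/mol too low.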